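`CC[N+:8](=[CH2:4])[O-:3].C[C:1]#[C:6]c1ccco1`

The nitrone carries an ethyl group on N8, and N8 also holds the methylene end C4 and the oxygen O3. N8 bears a formal positive charge and O3 a formal negative one. The alkyne has a methyl group on C1 and a furan ring on C6, and that ring is attached through a carbon next to its own oxygen. The reaction as drawn is `CC[N+:8](=[CH2:4])[O-:3].C[C:1]#[C:6]c1ccco1>>CC[N:8]1[CH2:4][C:6](c2ccco2)=[C:1](C)[O:3]1`. As drawn, from left to right, this step is a 1,3-dipolar cycloaddition of a nitrone to an alkyne. The new bonds are C4-C6 and O3-C1, and both form in the same step. C4-N8 drops to a single bond. C6 and C1, joined by a triple bond in the alkyne, are joined by a double bond in the product. That product is a ring of five atoms: N8, C4, C6, C1 and O3.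

How high is the barrier of this saddle point? In which kind of energy is it stated, and from which starting point is it counted? Unless something else is named, an energy here is an electronic energy at ωB97M-V/def2-TZVP on geometries from B3LYP-D3(BJ)/def2-SVP in the gas phase and a barrier is counted from the separated molecules. For the bare electronic energy, the calculation finds an 11.1 kcal/mol barrier at ωB97M-V/def2-TZVP//B3LYP-D3(BJ)/def2-SVP in the gas phase, in electronic energy, above the separated molecules.

The next term concerns vibrations. Zero-point energy is the energy that every molecule retains in its vibrations even in their lowest quantum state. With this term included, the step has a 12.3 kcal/mol barrier at ωB97M-V/def2-TZVP//B3LYP-D3(BJ)/def2-SVP in the gas phase, in electronic energy with zero-point energy, above the separated molecules. Enthalpy comes next, with an 11.8 kcal/mol barrier at ωB97M-V/def2-TZVP//B3LYP-D3(BJ)/def2-SVP in the gas phase, in enthalpy, above the separated molecules. The step then shows a 25.3 kcal/mol barrier at ωB97M-V/def2-TZVP//B3LYP-D3(BJ)/def2-SVP in the gas phase, in free energy (harmonic, 1 atm), above the separated molecules. A separate treatment of the low modes gives a 25.9 kcal/mol barrier at ωB97M-V/def2-TZVP//B3LYP-D3(BJ)/def2-SVP in the gas phase, in free energy (low modes after Grimme, 1 atm), above the separated molecules. The standard state is the remaining choice on this line. With the low modes treated in that way, the saddle point stands at a 24.0 kcal/mol barrier at ωB97M-V/def2-TZVP//B3LYP-D3(BJ)/def2-SVP in the gas phase, in free energy (low modes after Grimme, 1 M), above the separated molecules. The harmonic counterpart is a 23.4 kcal/mol barrier at ωB97M-V/def2-TZVP//B3LYP-D3(BJ)/def2-SVP in the gas phase, in free energy (harmonic, 1 M), above the separated molecules.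

From where else can the count begin? The two partners also form a complex, and this minimum stands at the reactant end of the path. Counted from that complex, the step has an 18.0 kcal/mol barrier at ωB97M-V/def2-TZVP//B3LYP-D3(BJ)/def2-SVP in the gas phase, in electronic energy, above the complex of the two partners. The free-energy counterpart from the same zero is a 19.9 kcal/mol barrier at ωB97M-V/def2-TZVP//B3LYP-D3(BJ)/def2-SVP in the gas phase, in free energy (low modes after Grimme, 1 M), above the complex of the two partners. The distance between the two zeros can also be stated directly. Counted from the complex of the two partners the barrier in electronic energy at B3LYP-D3(BJ)/def2-SVP in the gas phase is 9.8 kcal/mol higher than counted from the separated molecules. The depth of the complex is no sharp number here: in a double-zeta basis close partners borrow each other's basis functions, and that lowers both the complex and the transition state by a few kcal/mol against the separated molecules.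

Where does the step lead? The path ends with a reaction energy of -44.8 kcal/mol at ωB97M-V/def2-TZVP//B3LYP-D3(BJ)/def2-SVP in the gas phase, in electronic energy, between the minima at the two ends of the path. The same path shows a reaction energy of -41.0 kcal/mol at B3LYP-D3(BJ)/def2-SVP in the gas phase, in electronic energy, between the minima at the two ends of the path.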